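In `C/[N:2]=[C:1](\C)[O:8][C:6](=O)C1CC1>>C[N:2]([C:1](C)=[O:8])[C:6](=O)C1CC1`, the bond to be made is N2-C6 and the bond to be broken is O8-C6.

As drawn, from left to right, this step is a Mumm rearrangement.

What is the reactant? It is one neutral molecule with no formal charges, and no second partner takes part. A methyl group sits on N2, and a double bond joins N2 to C1. C1 carries a methyl group and O8. O8 has two single bonds, one to C1 and one to C6. C6 is a carbonyl carbon: it bears a doubly bonded oxygen that has no label, and its third neighbour is a carbon of a cyclopropane ring, a ring of three carbons.

How are the reacting atoms connected? They form a chain in the order N2, C1, O8, C6. N2 reaches C6 through C1 and O8, and the two atoms share no bond in the reactant. The new bond N2-C6 joins the two ends of this chain, and O8-C6 is lost in the same step.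

What happens to the bonds in between? The link from C1 to O8 is single in the reactant, and C1-O8 rises to a double bond. The link from C1 to N2 is double in the reactant, and C1-N2 drops to a single bond.

What is new in the product? In `C[C:1](=[O:8])[N:2](C)[C:6](=O)C1CC1`, an imide, N2 bears three carbons: its methyl carbon, C1 and C6. O8 is now the carbonyl oxygen on C1, and two carbonyl groups stand on N2.

On geometries from B3LYP-D3(BJ)/def2-SVP throughout: electronic energies in the gas phase, with barriers from the reactant at its lowest located minimum.

This step's barrier reads 19.5 kcal/mol at B3LYP-D3(BJ)/def2-SVP and 20.8 kcal/mol at ωB97M-V/def2-TZVP, a move by +1.3 kcal/mol.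

Of its class 52 steps are computed alike: for them that move has a median of +1.9 kcal/mol, and eight of ten lie between +0.8 kcal/mol and +2.8 kcal/mol: this step lies inside that span.

What to allow for on a next step of this class computed alike: 1.1 kcal/mol around the barrier at B3LYP-D3(BJ)/def2-SVP with the class's median added, as in eight of ten or more of these steps.

For this step the sum is 21.4 kcal/mol and the barrier at ωB97M-V/def2-TZVP 20.8 kcal/mol: 0.6 kcal/mol apart, within the allowance; with nothing added the two barriers lie 1.3 kcal/mol apart; this step is itself among the 52 steps counted.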